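`C[C@@H:3]1[CH:5]=[C:2](Cl)[O:8]1`

A methyl group sits on C3 and a chlorine atom on C2 in the reaction `C[C@@H:3]1[CH:5]=[C:2](Cl)[O:8]1>>C/[CH:3]=[CH:5]/[C:2](Cl)=[O:8]`. As drawn, from left to right, this step is a four-electron ring opening of a 2H-oxete. The reactant is a four-membered ring of O8, C2, C5 and C3, with a double bond between C2 and C5. C3 is its one stereocentre and bears a hydrogen besides the methyl group, and C5 carries one hydrogen. The product is an open-chain acid chloride, with C2 as the carbonyl carbon, bonded to chlorine and to O8. The O8-C3 bond breaks, which opens the ring. O8-C2 rises to a double bond, and C2-C5 drops to a single bond. C5-C3 rises to a double bond, drawn trans, with the methyl group and C2 on opposite sides. The product has no stereocentre. The geometries are those optimised in the gas phase, and a solvent model enters by single-point energies on them; all barriers rest on electronic energies from B3LYP-D3(BJ)/def2-SVP; each barrier stands above the reactant at its lowest located minimum. This step has a barrier of 16.9 kcal/mol in a conductor-like polarizable continuum model of acetonitrile and one of 17.0 kcal/mol in the SMD (solvation model based on density) continuum model of acetonitrile; the shift with the change of model is +0.1 kcal/mol. In the class as counted, 318 steps, the median of the shifts is +0.3 kcal/mol, and +0.1 kcal/mol to +0.5 kcal/mol is the span of eight in ten; this step is one of the counted; it lies at the lower edge of that span. With a further step of the class in view, add 0.3 kcal/mol to its barrier in the conductor-like model of acetonitrile to estimate the one in the SMD model of acetonitrile; the margin on that is 0.2 kcal/mol (so far does the span reach from its median); such a margin leaves each model's own error aside; at 0.2 kcal/mol the margin is over half of the median's 0.3 kcal/mol: the rule says which way the barrier shifts rather than how far. Worked through for this step, 16.9 kcal/mol plus 0.3 kcal/mol equals 17.2 kcal/mol; the calculation in the SMD model of acetonitrile gives 17.0 kcal/mol, and that leaves 0.2 kcal/mol, inside the margin; without the 0.3 kcal/mol of the rule the gap is 0.1 kcal/mol, the smaller of the two: here the 0.3 kcal/mol takes the estimate further off.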